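`COC(=O)C[CH:8](CC(=O)OC)[S:2][S@@:7](C)=[O:4]`

Two methylene arms, each carrying a methyl ester group, sit on the reacting carbon C8 in the step `COC(=O)C[CH:8](CC(=O)OC)[S:2][S@@:7](C)=[O:4]>>COC(=O)C[C:8](CC(=O)OC)=[S:2].C[S:7][OH:4]`. C8 bears two further substituents, H8 and S2, and S2 is joined by a single bond to S7. S7 holds a methyl group and O4, the latter through a sulfur-oxygen double bond, and S7 is drawn as a stereocentre with a defined configuration. No formal charge stands on any atom on either side.

The step drawn here, read from left to right, is a syn elimination of a thiosulfinate over five centres, giving a thiocarbonyl compound and a sulfenic acid.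

The reactant `COC(=O)C[CH:8](CC(=O)OC)[S:2][S@@:7](C)=[O:4]` is one open-chain molecule in which C8, S2, S7 and O4 form an unbranched row of heavy atoms, and H8 on C8 is the atom that passes to O4. The product side holds two molecules. The thiocarbonyl compound `COC(=O)C[C:8](=[S:2])CC(=O)OC` has C8 at its centre, and S2 has C8 as its sole neighbour. The sulfenic acid `C[S:7][OH:4]` holds S7 between the methyl group and O4, and O4 now carries the former H8. One new bond appears in the drawing: H8-O4 forms. Two bonds are gone: H8-C8 breaks and S2-S7 breaks. C8-S2 rises to a double bond, and S7-O4 drops to a single bond. C8 has four neighbours in the reactant and three in the thiocarbonyl compound. S7 has two neighbours in the sulfenic acid, and its stereocentre is gone.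

By reaction energy is meant the difference between the separate, relaxed molecules of the two sides; both levels are run on one set of geometries, from B3LYP-D3(BJ)/def2-SVP; all energies are electronic energies in the gas phase.

The reaction energy of this step is 14.8 kcal/mol at B3LYP-D3(BJ)/def2-SVP, 18.0 kcal/mol at ωB97M-V/def2-TZVP; the shift is +3.2 kcal/mol.

In this class, with 83 steps counted, the shift has a median of +4.9 kcal/mol, eight of ten from +2.8 kcal/mol to +6.3 kcal/mol; among those counted, this step lies inside that span.

Given a further step of the class, its reaction energy at B3LYP-D3(BJ)/def2-SVP plus 4.9 kcal/mol stands for the one at ωB97M-V/def2-TZVP, with a margin of 2.1 kcal/mol (how far that span reaches from its median); it is the shift's spread that the margin measures: how near either level comes to the true value is another matter.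

Worked on this step, 14.8 kcal/mol plus 4.9 kcal/mol makes 19.7 kcal/mol, against 18.0 kcal/mol at ωB97M-V/def2-TZVP; the two values lie 1.7 kcal/mol apart, inside the margin.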